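Two bonds have to be made or broken outright in `C/[C:7](=[N:9]\C1OCCO1)[O:1][c:8]1ccccc1>>C[C:7]([N:9](C1OCCO1)[c:8]1ccccc1)=[O:1]`: C8-N9 forms and C8-O1 breaks. As drawn, from left to right, this step is a Chapman rearrangement.

A single molecule stands on each side of the arrow, with no second reagent drawn and no formal charge on any atom. The reactant is an imidate. Its central carbon, C7, carries three substituents: a methyl group, the oxygen O1 by a single bond and the nitrogen N9 by a double bond. O1 links C7 to the phenyl ring, whose carbon C8 is the ring's point of attachment; the phenyl ring has no other substituent. N9 bears one substituent besides C7. That substituent is a saturated five-membered ring of three carbons and two oxygens, attached through the carbon that lies between the two ring oxygens.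

The four labelled atoms lie along one path of bonds in the reactant: C8, O1, C7, N9, in that order. The new bond joins the two ends of this path. Along the path itself, C7-N9 drops to a single bond and O1-C7 rises to a double bond. The methyl group on C7 and the five-membered ring on N9 stand unchanged on both sides of the arrow, and no bond to hydrogen changes.

What is new in the product is a tertiary amide group. O1 is now a carbonyl oxygen with C7 as its sole neighbour, and N9 bears three carbons: C7, the phenyl carbon C8 and the ring carbon between the two oxygens.

B3LYP-D3(BJ)/def2-SVP for energies, geometries and harmonic frequencies alike, an ideal gas at 298.15 K and 1 atm; in this class one molecule passes through the saddle point, and barriers count from the reactant at its lowest located minimum. A Gibbs free energy of activation adds to the electronic barrier the changes in zero-point energy, thermal enthalpy and, times minus the temperature, entropy. This reaction's barrier: 41.3 kcal/mol in electronic energy, 40.2 kcal/mol in free energy; the correction is -1.1 kcal/mol. 127 reactions counted for the class: a median correction of -1.0 kcal/mol, four in five between -1.7 kcal/mol and -0.5 kcal/mol; here it lies inside that range. A margin of 0.7 kcal/mol around the electronic barrier less 1.0 kcal/mol took in at least four in five of these reactions: keep it for a further reaction. 41.3 kcal/mol less 1.0 kcal/mol leaves 40.3 kcal/mol; computed: 40.2 kcal/mol; the gap, 0.1 kcal/mol, lies inside the margin.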